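Look at the reaction, `C/[N+:9]([CH2-:2])=[CH:1]/C#N.CO[C:3](C)=[CH2:5]>>CO[C@@:3]1(C)[C@H:1](C#N)[N:9](C)[CH2:2][CH2:5]1`, and name the bonds it has to make and break. C1-C3 forms, C2-C5 forms, and C3-C5 and C1-N9 each drop to a single bond. C1 carries the cyano group, and C3 carries the methoxy and methyl groups. C2 is the methylene end on N9, and C5 is the methylene end of the alkene. The product is a ring of five atoms with the nitrogen in it. The step drawn here, read from left to right, is a 1,3-dipolar cycloaddition of an azomethine ylide to an alkene. The transition state has the exo shape. Endo and exo go by the alkene's methyl group here, and not by its ether group.

Two questions are now open for you. How high is the saddle point that leads to this ring? And when somebody quotes the barrier, which number do they mean, given that one saddle point can be quoted as several numbers?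

Let us settle the convention: unless something else is named, barriers are counted from the separated molecules and given in electronic energy, in the gas phase, at ωB97M-V/def2-TZVP//B3LYP-D3(BJ)/def2-SVP. On that footing the step has a barrier of 7.7 kcal/mol in electronic energy above the separated molecules at ωB97M-V/def2-TZVP//B3LYP-D3(BJ)/def2-SVP in the gas phase.

That is our starting figure. What happens when the molecules are allowed to vibrate? Zero-point energy is the first thing you switch on, and with it the step has a barrier of 9.2 kcal/mol in electronic energy with zero-point energy above the separated molecules at ωB97M-V/def2-TZVP//B3LYP-D3(BJ)/def2-SVP in the gas phase.

The next kind is enthalpy. The enthalpy of activation is the enthalpy of the saddle point minus the enthalpy of the separated molecules. For this step you read a barrier of 8.5 kcal/mol in enthalpy above the separated molecules at ωB97M-V/def2-TZVP//B3LYP-D3(BJ)/def2-SVP in the gas phase.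

And free energy? Here the step has a barrier of 22.9 kcal/mol in free energy (harmonic, 1 atm) above the separated molecules at ωB97M-V/def2-TZVP//B3LYP-D3(BJ)/def2-SVP in the gas phase.

Is that the end of it? Two choices remain inside free energy, and you should name them whenever you quote such a number. The first choice is the treatment of the low modes. Switch that treatment and you meet a barrier of 22.8 kcal/mol in free energy (low modes after Grimme, 1 atm) above the separated molecules at ωB97M-V/def2-TZVP//B3LYP-D3(BJ)/def2-SVP in the gas phase.

The second choice is the standard state. Go back to the harmonic treatment, move the standard state, and the step has a barrier of 21.0 kcal/mol in free energy (harmonic, 1 M) above the separated molecules at ωB97M-V/def2-TZVP//B3LYP-D3(BJ)/def2-SVP in the gas phase. Now make both choices at once, and the calculation arrives at a barrier of 20.9 kcal/mol in free energy (low modes after Grimme, 1 M) above the separated molecules at ωB97M-V/def2-TZVP//B3LYP-D3(BJ)/def2-SVP in the gas phase.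

Each of these numbers belongs to the same saddle point, and each is correct for its own kind of energy.

Where does the step lead, and how far down does the ring lie? The step has a -41.3 kcal/mol reaction energy in electronic energy between the minima at the two ends of the path at B3LYP-D3(BJ)/def2-SVP in the gas phase. It also has a -50.2 kcal/mol reaction energy in electronic energy between the minima at the two ends of the path at ωB97M-V/def2-TZVP//B3LYP-D3(BJ)/def2-SVP in the gas phase.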